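`CC(C)[C:6]#[C:3][CH2:8][O:2][S@:1](=O)c1ccccc1`

Start with the groups on the reacting atoms, and take the left side of the arrow. You will find an isopropyl group on C6, and C6 is joined by a triple bond to C3. C3 carries the methylene carbon C8, C8 is bonded to O2, and O2 is bonded to the sulfur S1. S1 holds a phenyl group and a second oxygen, drawn with a double bond. Here is the whole reaction, with labels on the atoms you will follow: `CC(C)[C:6]#[C:3][CH2:8][O:2][S@:1](=O)c1ccccc1>>CC(C)[C:6](=[C:3]=[CH2:8])[S@@:1](=O)(c1ccccc1)=[O:2]`

As drawn, from left to right, this step is a [2,3] rearrangement of a propargyl sulfinate to an allenyl sulfone.

Now read across the arrow with me. The sulfur ends up on C6, so C6-S1 forms, and C8 parts from its oxygen, so C8-O2 breaks. O2 stays on S1, and on the right you see S1 with two oxygens drawn with double bonds, beside its phenyl group. C6 keeps its isopropyl group. C3 stands between C6 and C8, with a double bond to each. C6-C3 is drawn triple on the left and double on the right, C3-C8 is drawn single on the left and double on the right, and O2-S1 is drawn single on the left and double on the right. At the transition state the reacting atoms form a ring of five atoms.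

You will want two conventions in hand for the walk along the path. Energies are given in electronic energy at B3LYP-D3(BJ)/def2-SVP in the gas phase, unless something else is named, and a barrier is counted from the minimum at the reactant end of the path. In the same way, by bond order is meant the Wiberg bond order in the IAO basis, by charge the IAO charge.

Where does the transition state lie? The transition state comes at 40% of the stretch of the path in which the bonds change. Along the path the bonds change in one stage. Is this transition state early, central or late? Judged by how far the bond changes have come at the transition state, 46% on average (under 40% early, over 60% late), the transition state is central; the per cent of the stretch says where it lies on the way, which is another measure.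

What do C6-S1 and C8-O2 look like there? At 40% of the stretch of the path in which the bonds change the electronic energy at B3LYP-D3(BJ)/def2-SVP in the gas phase is 30.4 kcal/mol above the minimum at the reactant end of the path, with C6-S1 at 2.33 Å (bond order 0.30), C8-O2 at 1.91 Å (0.45). How high is the barrier, then? The calculation gives a barrier above the minimum at the reactant end of the path, in electronic energy at B3LYP-D3(BJ)/def2-SVP in the gas phase that comes to 30.4 kcal/mol. Beside it stands a barrier above the minimum at the reactant end of the path, in electronic energy at ωB97M-V/def2-TZVP//B3LYP-D3(BJ)/def2-SVP in the gas phase that comes to 31.1 kcal/mol.

Keep your eye on C6-S1 and C8-O2 for the next stop: at 97% of the stretch of the path in which the bonds change the electronic energy at B3LYP-D3(BJ)/def2-SVP in the gas phase is 10.9 kcal/mol above the minimum at the reactant end of the path, with C6-S1 at 1.91 Å (bond order 0.66), C8-O2 at 2.63 Å (0.02). At 97% of that stretch the path is not yet at its end: the energy there lies 12.0 kcal/mol above the minimum at the product end of the path. The step has a reaction energy between the minima at the two ends of the path, in electronic energy at B3LYP-D3(BJ)/def2-SVP in the gas phase that comes to -1.1 kcal/mol. A basis as small as def2-SVP describes oxidised sulfur poorly. This step's reaction energy is better taken from ωB97M-V/def2-TZVP, which on the same geometries gives -11.9 kcal/mol.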